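`C[C:2]1=[CH:1][CH:4]=[CH:5]C1.N#C[CH:8]=[CH2:7]`

Six atoms make up the ring in which the bonds change at the saddle point: C2, C1, C4 and C5 of the diene `CC1=CC=CC1`, and C7 and C8 of its partner `C=CC#N`. With labels the step is `C[C:2]1=[CH:1][CH:4]=[CH:5]C1.N#C[CH:8]=[CH2:7]>>C[C@@:2]12C[C@@H:5]([CH:4]=[CH:1]1)[CH2:7][C@@H:8]2C#N`. C2 carries the methyl group and C8 the cyano group. Read from the drawn structures, C2-C8 forms and C5-C7 forms, so the substituted carbon of one molecule is joined to the substituted carbon of the other. C2-C1 drops to a single bond, C4-C5 drops to a single bond and C8-C7 drops to a single bond, while C1-C4 rises to a double bond. The product `C[C@@]12C=C[C@@H](C[C@@H]1C#N)C2` is bicyclic, and the transition state located is the exo one.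

The case is of interest for what it shows about one quantity. The saddle point and the minima on both sides were optimised once, at B3LYP-D3(BJ)/def2-SVP, and every other level was applied as single points on those geometries. How high is the barrier at the geometry's own level, and how does the number differ when another level is applied to the same geometries? A convention comes before any energy: unless something else is named, an energy here is an electronic energy at B3LYP-D3(BJ)/def2-SVP in the gas phase, and a barrier is counted from the separated molecules.

The climb to this saddle point comes out as a 6.3 kcal/mol barrier in electronic energy above the separated molecules at B3LYP-D3(BJ)/def2-SVP in the gas phase, and the step ends with a -28.2 kcal/mol reaction energy in electronic energy between the separate, relaxed molecules of the two sides at B3LYP-D3(BJ)/def2-SVP in the gas phase.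

The levels that keep the same basis set are taken next. For the first of them, set against B3LYP-D3(BJ)/def2-SVP, B3LYP/def2-SVP//B3LYP-D3(BJ)/def2-SVP raises the barrier, counted from the separated molecules, by 9.3 kcal/mol, both in electronic energy in the gas phase. Its value is a 15.6 kcal/mol barrier in electronic energy above the separated molecules at B3LYP/def2-SVP//B3LYP-D3(BJ)/def2-SVP in the gas phase, beside a -19.4 kcal/mol reaction energy in electronic energy between the separate, relaxed molecules of the two sides at B3LYP/def2-SVP//B3LYP-D3(BJ)/def2-SVP in the gas phase. For the other, set against B3LYP-D3(BJ)/def2-SVP, PBE0-D3(BJ)/def2-SVP//B3LYP-D3(BJ)/def2-SVP lowers the barrier, counted from the separated molecules, by 2.8 kcal/mol, both in electronic energy in the gas phase. This corresponds to a 3.6 kcal/mol barrier in electronic energy above the separated molecules at PBE0-D3(BJ)/def2-SVP//B3LYP-D3(BJ)/def2-SVP in the gas phase, with a -38.2 kcal/mol reaction energy in electronic energy between the separate, relaxed molecules of the two sides at PBE0-D3(BJ)/def2-SVP//B3LYP-D3(BJ)/def2-SVP in the gas phase.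

Two levels with the other basis set remain. As to the former, set against B3LYP-D3(BJ)/def2-SVP, M06-2X/def2-TZVP//B3LYP-D3(BJ)/def2-SVP raises the barrier, counted from the separated molecules, by 5.3 kcal/mol, both in electronic energy in the gas phase. The calculation gives an 11.6 kcal/mol barrier in electronic energy above the separated molecules at M06-2X/def2-TZVP//B3LYP-D3(BJ)/def2-SVP in the gas phase and a -29.2 kcal/mol reaction energy in electronic energy between the separate, relaxed molecules of the two sides at M06-2X/def2-TZVP//B3LYP-D3(BJ)/def2-SVP in the gas phase. As to the latter, set against B3LYP-D3(BJ)/def2-SVP, ωB97M-V/def2-TZVP//B3LYP-D3(BJ)/def2-SVP raises the barrier, counted from the separated molecules, by 6.1 kcal/mol, both in electronic energy in the gas phase. On the same geometries this amounts to a 12.4 kcal/mol barrier in electronic energy above the separated molecules at ωB97M-V/def2-TZVP//B3LYP-D3(BJ)/def2-SVP in the gas phase, accompanied by a -32.0 kcal/mol reaction energy in electronic energy between the separate, relaxed molecules of the two sides at ωB97M-V/def2-TZVP//B3LYP-D3(BJ)/def2-SVP in the gas phase.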